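`C=[C:7]=[O:3].C[C:8](Cl)=[C:9]=O`

Two bonds have to be made, C8-C7 and C9-O3. Meanwhile C8-C9 drops to a single bond, and C7-O3 drops to a single bond. Here is the step as we draw it on the board: `C=[C:7]=[O:3].C[C:8](Cl)=[C:9]=O>>C=[C:7]1[O:3][C:9](=O)[C@:8]1(C)Cl`. As drawn, from left to right, this step is a [2+2] cycloaddition of two ketenes to a 4-alkylidene beta-lactone (the diketene type).

Let us read the structures with care. On the left, `C=[C:7]=[O:3]` brings C7, with its methylene end, and O3. Its partner `C[C:8](Cl)=[C:9]=O` brings C8, which carries a methyl group and a chlorine, and C9, which carries the oxygen that stays outside the new ring. In `C=[C:7]1[O:3][C:9](=O)[C@:8]1(C)Cl`, the atoms C7, O3, C9 and C8 make a four-membered ring, and the methylene end stands outside it on C7.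

What do we want to know? How high is the saddle point of this step, what is the reaction energy, and how far do those two numbers differ from level to level? We optimise the saddle point and the minima on both sides at B3LYP-D3(BJ)/def2-SVP, and every other level here is a single point on those geometries.

Unless something else is named, an energy here is an electronic energy at B3LYP-D3(BJ)/def2-SVP in the gas phase, and a barrier is counted from the separated molecules. For the saddle point, the calculation gives a 16.8 kcal/mol barrier in electronic energy above the separated molecules at B3LYP-D3(BJ)/def2-SVP in the gas phase. For the step as a whole, it gives a reaction energy of -32.4 kcal/mol in electronic energy between the separate, relaxed molecules of the two sides at B3LYP-D3(BJ)/def2-SVP in the gas phase.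

Now we keep those geometries and take the other levels, one functional after another. The first single point returns a 22.0 kcal/mol barrier in electronic energy above the separated molecules at B3LYP/6-31G(d)//B3LYP-D3(BJ)/def2-SVP in the gas phase. For the whole step, it returns a reaction energy of -29.4 kcal/mol in electronic energy between the separate, relaxed molecules of the two sides at B3LYP/6-31G(d)//B3LYP-D3(BJ)/def2-SVP in the gas phase. Going from B3LYP-D3(BJ)/def2-SVP to B3LYP/6-31G(d)//B3LYP-D3(BJ)/def2-SVP, in electronic energy in the gas phase, raises the barrier, counted from the separated molecules, by 5.3 kcal/mol.

We hold that basis set and change the functional. Here the saddle point comes with an 18.6 kcal/mol barrier in electronic energy above the separated molecules at M06-2X/6-31G(d)//B3LYP-D3(BJ)/def2-SVP in the gas phase. The step as a whole comes with a reaction energy of -37.4 kcal/mol in electronic energy between the separate, relaxed molecules of the two sides at M06-2X/6-31G(d)//B3LYP-D3(BJ)/def2-SVP in the gas phase. Going from B3LYP-D3(BJ)/def2-SVP to M06-2X/6-31G(d)//B3LYP-D3(BJ)/def2-SVP, in electronic energy in the gas phase, raises the barrier, counted from the separated molecules, by 1.8 kcal/mol.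

Next we take the basis set of the optimisation again and change the functional once more. How high is the saddle point now? We read a 14.7 kcal/mol barrier in electronic energy above the separated molecules at PBE0-D3(BJ)/def2-SVP//B3LYP-D3(BJ)/def2-SVP in the gas phase. Its companion is a reaction energy of -39.7 kcal/mol in electronic energy between the separate, relaxed molecules of the two sides at PBE0-D3(BJ)/def2-SVP//B3LYP-D3(BJ)/def2-SVP in the gas phase. Going from B3LYP-D3(BJ)/def2-SVP to PBE0-D3(BJ)/def2-SVP//B3LYP-D3(BJ)/def2-SVP, in electronic energy in the gas phase, lowers the barrier, counted from the separated molecules, by 2.1 kcal/mol.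

We hold this functional and change the basis set. On the board we write a 16.2 kcal/mol barrier in electronic energy above the separated molecules at PBE0-D3(BJ)/def2-TZVP//B3LYP-D3(BJ)/def2-SVP in the gas phase. Beside it goes a reaction energy of -34.7 kcal/mol in electronic energy between the separate, relaxed molecules of the two sides at PBE0-D3(BJ)/def2-TZVP//B3LYP-D3(BJ)/def2-SVP in the gas phase. Going from B3LYP-D3(BJ)/def2-SVP to PBE0-D3(BJ)/def2-TZVP//B3LYP-D3(BJ)/def2-SVP, in electronic energy in the gas phase, moves the barrier, counted from the separated molecules, by 0.5 kcal/mol, which counts as about the same.

One functional remains, on that same basis set. For the saddle point we write a 19.3 kcal/mol barrier in electronic energy above the separated molecules at ωB97M-V/def2-TZVP//B3LYP-D3(BJ)/def2-SVP in the gas phase. Beside it goes a reaction energy of -32.7 kcal/mol in electronic energy between the separate, relaxed molecules of the two sides at ωB97M-V/def2-TZVP//B3LYP-D3(BJ)/def2-SVP in the gas phase. Going from B3LYP-D3(BJ)/def2-SVP to ωB97M-V/def2-TZVP//B3LYP-D3(BJ)/def2-SVP, in electronic energy in the gas phase, raises the barrier, counted from the separated molecules, by 2.5 kcal/mol.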